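Does the bond that breaks run ahead of the bond that forms in this step, or do the two keep pace? The step as drawn is `C[Si](C)(C)O/[CH:6]=[CH:4]\[CH2:8][N:2]=[N+:3]=[N-:9]>>C[Si](C)(C)O[C@H:6]([CH:4]=[CH2:8])[N:9]=[N+:3]=[N-:2]`. As drawn, from left to right, this step is a [3,3]-sigmatropic shift of an allylic azide (Winstein rearrangement).

Read the two sides atom by atom. On the left, N2 of the azide chain sits on the methylene carbon C8, C8 is joined to C4, and a double bond links C4 to C6, which carries the trimethylsilyloxy group. On the right, N9, the other end of that chain, sits on C6, beside the same oxygen, and C8 is the end of a vinyl group. N9-C6 forms and N2-C8 breaks. C8-C4 rises to a double bond and C4-C6 drops to a single bond.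

What has to be known first? Is there any intermediate between the two ends? The path runs in one stage. The optimised saddle point has a single imaginary frequency of 243i cm-1. How long are N9-C6 and N2-C8 there? The structure shows N9-C6 at 2.27 Å and N2-C8 at 2.25 Å at the transition state. For scale, the ends of the path have N2-C8 at 1.49 Å at the reactant end of the path and N9-C6 at 1.50 Å at the product end of the path.

Do those lengths settle the opening question? The bond orders come next. The bond orders are of Wiberg's kind, in the IAO basis and the charges are IAO charges, at B3LYP-D3(BJ)/def2-SVP. The saddle point carries an N9-C6 bond order of 0.24 at the transition state and an N2-C8 bond order of 0.28. Measured against the whole change, N9-C6 stands at 26% of its change in bond order, and N2-C8 stands at 70% of its change in bond order. Along the path N9-C6 lags behind N2-C8. Where, then, does the saddle point lie between reactant and product? On average the two forming and breaking bonds stand at 48% of their change in bond order at the transition state, and this is a central transition state.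

What happens to the charge on the two atoms that meet? The calculation places a charge of 0.08 e on C6 at the reactant end of the path and a charge of 0.19 e on C6 at the transition state. At the other partner stand a charge of -0.23 e on N9 at the reactant end of the path and a charge of -0.38 e on N9 at the transition state.

How high is the crossing, and how much does that figure depend on the method? Unless something else is named, barriers are counted from the minimum at the reactant end of the path and given in electronic energy, in the gas phase, at ωB97M-V/def2-TZVP//B3LYP-D3(BJ)/def2-SVP. In the calculation, keeping the structures of the saddle point and of the minima on both sides as B3LYP-D3(BJ)/def2-SVP gave them, the barrier in electronic energy above the minimum at the reactant end of the path in the gas phase is 21.0 kcal/mol at B3LYP-D3(BJ)/def2-SVP, 18.3 kcal/mol at B3LYP-D3(BJ)/6-31G(d), 23.6 kcal/mol at M06-2X/6-311+G(d,p), 24.7 kcal/mol at PBE0-D3(BJ)/def2-SVP and 23.6 kcal/mol at ωB97M-V/def2-TZVP.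

What does a surrounding continuum do to the barrier? Going from the gas phase to the SMD (solvation model based on density) continuum model of toluene at B3LYP-D3(BJ)/def2-SVP, in electronic energy, lowers the barrier, counted from the reactant at its lowest located minimum, by 1.5 kcal/mol. For the second medium, going from the gas phase to the SMD (solvation model based on density) continuum model of acetonitrile at B3LYP-D3(BJ)/def2-SVP, in electronic energy, lowers the barrier, counted from the reactant at its lowest located minimum, by 2.9 kcal/mol.

Where does the step end? The calculation closes the path with a reaction energy that comes to -0.9 kcal/mol between the minima at the two ends of the path, in electronic energy at ωB97M-V/def2-TZVP//B3LYP-D3(BJ)/def2-SVP in the gas phase.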